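`CC(=O)O[C:2]1=[C:4](C)[CH2:5][N:1]=[N:6][CH2:8]1`

All right, let us stand at the board and read the ring before anything else. We have a six-membered ring of four carbons and two nitrogens. C2 carries the acetoxy group through its oxygen, and C4, the other end of the ring's carbon-carbon double bond, carries a methyl group. C5 is a methylene carbon on C4, C8 is a methylene carbon on C2, and these two methylene carbons hold the ring's two nitrogens between them, C5 on N1 and C8 on N6. So both substituents stand on the alkene carbons, and neither stands on a carbon bonded to nitrogen.

Now we write the step out in full: `CC(=O)O[C:2]1=[C:4](C)[CH2:5][N:1]=[N:6][CH2:8]1>>CC(=O)O[C:2]([C:4](C)=[CH2:5])=[CH2:8].[N:1]#[N:6]`.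

As drawn, from left to right, this step is a retro-Diels-Alder loss of dinitrogen from a 3,6-dihydropyridazine to a diene.

Setting the two sides against each other, we see that C5-N1 and C8-N6 break. C5-C4 rises to a double bond, and so does C2-C8, while C4-C2 drops to a single bond. N6-N1 rises to a triple bond, and the nitrogens leave as a separate molecule. The four carbons stay in one chain, with the methylene carbons C5 and C8 at its ends.

The saddle point and the minima on both sides were optimised at B3LYP-D3(BJ)/def2-SVP. Two further levels then enter as single points on those structures. Which way does each of these two levels move the barrier, and by how much? How high does the barrier stand at each of the three?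

Energies are given in electronic energy at B3LYP-D3(BJ)/def2-SVP in the gas phase, unless something else is named, and a barrier is counted from the reactant at its lowest located minimum.

We take the shifts in turn. Set against B3LYP-D3(BJ)/def2-SVP, M06-2X/def2-TZVP//B3LYP-D3(BJ)/def2-SVP raises the barrier, counted from the reactant at its lowest located minimum, by 1.9 kcal/mol, both in electronic energy in the gas phase. Turning to the other single point, set against B3LYP-D3(BJ)/def2-SVP, ωB97X-D/def2-TZVP//B3LYP-D3(BJ)/def2-SVP raises the barrier, counted from the reactant at its lowest located minimum, by 3.7 kcal/mol, both in electronic energy in the gas phase.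

And what are the barriers themselves? Keeping the structures of the saddle point and of the minima on both sides as B3LYP-D3(BJ)/def2-SVP gave them, the barrier in electronic energy above the reactant at its lowest located minimum in the gas phase is 11.9 kcal/mol at B3LYP-D3(BJ)/def2-SVP, 13.9 kcal/mol at M06-2X/def2-TZVP and 15.7 kcal/mol at ωB97X-D/def2-TZVP.

That leaves the two ends of the step, with `CC(=O)OC1=C(C)CN=NC1` on one side and the diene `C=C(C)C(=C)OC(C)=O` and dinitrogen `N#N` on the other. What separates them at each of the three levels? The calculation gives a -29.7 kcal/mol reaction energy in electronic energy between the separate, relaxed molecules of the two sides at B3LYP-D3(BJ)/def2-SVP in the gas phase. Next comes a -36.4 kcal/mol reaction energy in electronic energy between the separate, relaxed molecules of the two sides at M06-2X/def2-TZVP//B3LYP-D3(BJ)/def2-SVP in the gas phase. The last entry is a -33.6 kcal/mol reaction energy in electronic energy between the separate, relaxed molecules of the two sides at ωB97X-D/def2-TZVP//B3LYP-D3(BJ)/def2-SVP in the gas phase.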